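The diene `F[C:5]([CH:6]=[CH2:4])=[CH2:2]` bears fluorine on C5, an inner carbon bonded to the end carbon C2; the other end, C4, is joined to C5 through C6. Its partner `CC[CH:8]=[S:3]` bears an ethyl group on C8, the carbon of the double bond to S3. Drawn as a whole, `F[C:5]([CH:6]=[CH2:4])=[CH2:2].CC[CH:8]=[S:3]>>CC[C@@H:8]1[CH2:4][CH:6]=[C:5](F)[CH2:2][S:3]1`, the reaction joins the two ends of the diene to the two atoms of that double bond. Two bonds form, C4-C8 and C2-S3, and a six-membered ring closes. In the same step C4-C6 drops to a single bond, C5-C2 drops to a single bond, C8-S3 drops to a single bond and C6-C5 rises to a double bond. The second member keeps the diene and this whole bond change, and its partner `c1coc([CH:8]=[S:3])n1` bears an oxazol-2-yl group on C8 in place of the ethyl group, as in `F[C:5]([CH:6]=[CH2:4])=[CH2:2].c1coc([CH:8]=[S:3])n1>>F[C:5]1=[CH:6][CH2:4][C@@H:8](c2ncco2)[S:3][CH2:2]1`. The changed group thus sits directly on C8, an atom that gains a bond, and S3, bonded to C8, gains the other one. What does this one change do to the barrier, and what does it do to each of the two new bonds at the transition state?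

For the energies, here the level is ωB97M-V/def2-TZVP//B3LYP-D3(BJ)/def2-SVP in the gas phase, energies are told in electronic energy and a barrier is measured from the separated molecules, save where something else is named. In the calculation, from the ethyl member to the oxazol-2-yl member the barrier in electronic energy above the separated molecules at ωB97M-V/def2-TZVP//B3LYP-D3(BJ)/def2-SVP in the gas phase goes down by 3.6 kcal/mol, from 12.3 kcal/mol to 8.7 kcal/mol.

For the transition states, the bond orders are of Wiberg's kind, in the IAO basis, at B3LYP-D3(BJ)/def2-SVP. How far has C4-C8, the bond at the carbon that carries the changed group, come in each member? The share of its change in bond order that C4-C8 has made at the transition state of the oxazol-2-yl member, 25%, is smaller than that at the transition state of the ethyl member, 31%. And C2-S3, the bond at the sulfur attached to that carbon? The share of its change in bond order that C2-S3 has made at the transition state of the oxazol-2-yl member, 48%, is larger than that at the transition state of the ethyl member, 31%. Inside each member, C4-C8 and C2-S3 are about equally far along at the transition state of the ethyl member, while C2-S3 is further along than C4-C8 at the transition state of the oxazol-2-yl member. How evenly do the two bonds change? The synchronicity at the transition state of the oxazol-2-yl member, 0.69, is smaller than that at the transition state of the ethyl member, 1.00.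

Where does the step end? Each product is a six-membered ring with fluorine on C5 and the varied group on C8. For these products, the reaction energy in electronic energy between the separate, relaxed molecules of the two sides at ωB97M-V/def2-TZVP//B3LYP-D3(BJ)/def2-SVP in the gas phase for the ethyl member, -43.0 kcal/mol, and that for the oxazol-2-yl member, -42.7 kcal/mol, are about the same. Along the path from the separated molecules to the ring, the transition state is early in both members. Returning to the two transition states, the barrier in electronic energy above the separated molecules at B3LYP-D3(BJ)/def2-SVP in the gas phase for the ethyl member, 6.0 kcal/mol, is higher than that for the oxazol-2-yl member, 3.7 kcal/mol.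

Does the barrier go along with the share of change made by C2-S3 in this pair?

In this pair the lower barrier in electronic energy above the separated molecules at ωB97M-V/def2-TZVP//B3LYP-D3(BJ)/def2-SVP in the gas phase goes with the larger share of its change in bond order that C2-S3 has made at the transition state.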